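Let us begin with what the forecaster could see, and what it could not. It had the structures, the bonds that change, the level and the medium, and it had no number from any calculation. We put the same drawing on the board: `F[C:7](=[CH2:9])/[CH:8]=[CH:5]/CCC/[CH:6]=[CH:3]/Cl>>F[C:7]1=[CH:8][C@@H:5]2CCC[C@@H:6]2[C@@H:3](Cl)[CH2:9]1`. The step drawn here, read from left to right, is an intramolecular Diels-Alder reaction.

We read the labels along the chain, unhurried. C9 is a methylene end, double-bonded to C7, and C7 carries the fluorine. C7 is joined to C8, and C8 is double-bonded to C5. From C5 a chain of three methylene carbons runs to C6, which is double-bonded to C3, and C3 carries the chlorine. Two bonds form, C9-C3 and C5-C6. C5-C6 closes a five-membered ring with the three chain carbons, and C9-C3 closes a six-membered ring of C9, C7, C8, C5, C6 and C3. C7-C8 rises to a double bond, which keeps the fluorine on an alkene carbon. C9-C7, C8-C5 and C3-C6 each drop to a single bond.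

What would someone expect from this drawing alone? The forecaster reasoned that neither partner was strongly activated. It judged the fluorine on C7 and the chlorine on C3 to be weak, slightly withdrawing substituents. It concluded that no strong donor-acceptor pairing would pull the barrier much below that of a plain hydrocarbon triene. The tether should reduce the entropic cost, and a chain of three carbons should also add a cost at the transition state. The forecaster reasoned that the tether would force C5-C6 to be more advanced than the distal C9-C3. It argued that the chlorine on C3 could tolerate partial radical character at a lagging terminal bond. It guessed a separate length for each new bond. The forecaster concluded that the transition state would be central.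

Now we turn to the calculation, and we fix the conventions on the board before any energy goes up. The level is ωB97X-D/def2-TZVP//B3LYP-D3(BJ)/def2-SVP in the gas phase, the energies are given in free energy (harmonic, 1 atm) and a barrier is counted from the minimum at the reactant end of the path, unless something else is named.

Where do the two ends of the path stand relative to each other? The calculation arrives at a -33.9 kcal/mol reaction energy in free energy (harmonic, 1 atm) between the minima at the two ends of the path at ωB97X-D/def2-TZVP//B3LYP-D3(BJ)/def2-SVP in the gas phase. And how high is the pass between them? Level after level on the same structures (the saddle point and the minima on both sides, from B3LYP-D3(BJ)/def2-SVP), the barrier in free energy (harmonic, 1 atm) above the minimum at the reactant end of the path in the gas phase reads 27.0 kcal/mol at B3LYP-D3(BJ)/def2-SVP, 26.4 kcal/mol at B3LYP-D3(BJ)/6-31G(d), 26.0 kcal/mol at PBE0-D3(BJ)/def2-TZVP, 32.4 kcal/mol at ωB97X-D/6-311+G(d,p) and 33.6 kcal/mol at ωB97X-D/def2-TZVP. The blind forecast of 29.0 kcal/mol for the barrier in free energy (harmonic, 1 atm) above the minimum at the reactant end of the path at ωB97X-D/def2-TZVP//B3LYP-D3(BJ)/def2-SVP in the gas phase lies 4.6 kcal/mol under the calculated value.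

Next we look at the saddle point itself. There the ring fusion is cis. For the new bond of the six-membered ring, the optimised structure has C9-C3 at 2.21 Å at the transition state. The forecast of 2.45 Å for C9-C3 is 0.24 Å longer than the calculated value. We move across to the bond that closes the five-membered ring, where the same structure has C5-C6 at 2.29 Å. As to this second distance, the forecast of 2.15 Å for C5-C6 is 0.14 Å shorter than the calculated value and counts as a hit. We write the two side by side: C5-C6 at the transition state, 2.29 Å, is longer than C9-C3, 2.21 Å. By these lengths, the forecast that C5-C6 would be more advanced than C9-C3 does not hold. The destination on the board is C9-C3 at 1.52 Å at the product end of the path and C5-C6 at 1.56 Å.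

How far along is the transition state? For that question we go to bond orders, and the charges are IAO charges and the bond orders are of Wiberg's kind, in the IAO basis, at B3LYP-D3(BJ)/def2-SVP. At the saddle point we write down a bond order of 0.39 for C9-C3 at the transition state and a bond order of 0.33 for C5-C6. For the three bonds drawn double in the reactant we note a bond order of 1.45 for C9-C7, a bond order of 1.48 for C8-C5 and a bond order of 1.49 for C3-C6. Between those stands a bond order of 1.35 for C7-C8.

We now put the two forming bonds on a common scale. C9-C3 has covered 38% of the way to its product bond order, and C5-C6 has covered 35% of the way to its product bond order. The two forming bonds have made 36% of their change in bond order on average. The blind forecast that the transition state would be central does not hold: this is an early transition state.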